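`F/[CH:1]=[CH:5]/[CH:4]=[CH:3]/CCCC[CH:6]=[CH2:9]`

The reactant carries a fluorine on C1, at one end of the conjugated chain C1, C5, C4, C3. C3, at the other end, bears four methylene groups that lead to C6, and C6 is double-bonded to the methylene end C9. The step as drawn is `F/[CH:1]=[CH:5]/[CH:4]=[CH:3]/CCCC[CH:6]=[CH2:9]>>F[C@H:1]1[CH2:9][C@H:6]2CCCC[C@H:3]2[CH:4]=[CH:5]1`. The step drawn here, read from left to right, is an intramolecular Diels-Alder reaction. Two bonds form: C3-C6 and C1-C9. C4-C5 rises to a double bond, while C3-C4, C5-C1 and C6-C9 each drop to a single bond. The product is a bicycle of two fused six-membered rings, one of which holds a double bond. On this path the ring fusion at C3-C6 is cis.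

The forecaster reasoned that a plain terminal alkene and a diene carrying only a fluorine would give an essentially unactivated reaction. It reasoned that the tether would help entropically but would also force the diene into its s-cis form and twist the chain. The forecaster expected the exchange of two pi bonds for two sigma bonds to drive the reaction energy. It judged that the cis ring fusion and a slight loss of conjugation would trim that gain.

The setting, unless another is named: electronic energy, ωB97M-V/def2-TZVP//B3LYP-D3(BJ)/def2-SVP, the gas phase, with a barrier measured from the reactant at its lowest located minimum. The calculation gives a 25.1 kcal/mol barrier at ωB97M-V/def2-TZVP//B3LYP-D3(BJ)/def2-SVP in the gas phase, in electronic energy, above the reactant at its lowest located minimum. The blind forecast of 27.0 kcal/mol for the barrier in electronic energy above the reactant at its lowest located minimum at ωB97M-V/def2-TZVP//B3LYP-D3(BJ)/def2-SVP in the gas phase was 1.9 kcal/mol too high, which counts as a hit.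

The next term in the count is vibrational. With zero-point energy included, the climb comes to a 26.3 kcal/mol barrier at ωB97M-V/def2-TZVP//B3LYP-D3(BJ)/def2-SVP in the gas phase, in electronic energy with zero-point energy, above the reactant at its lowest located minimum. The enthalpy of activation is the electronic energy difference between saddle point and reactant, corrected for zero-point and thermal motion and for the pressure-volume term. Enthalpy brings a 24.6 kcal/mol barrier at ωB97M-V/def2-TZVP//B3LYP-D3(BJ)/def2-SVP in the gas phase, in enthalpy, above the reactant at its lowest located minimum. Free energy brings a 30.3 kcal/mol barrier at ωB97M-V/def2-TZVP//B3LYP-D3(BJ)/def2-SVP in the gas phase, in free energy (harmonic, 1 atm), above the reactant at its lowest located minimum. With the low modes treated separately, the value is a 29.0 kcal/mol barrier at ωB97M-V/def2-TZVP//B3LYP-D3(BJ)/def2-SVP in the gas phase, in free energy (low modes after Grimme, 1 atm), above the reactant at its lowest located minimum. For the other standard state, the two free-energy values are a 30.3 kcal/mol barrier at ωB97M-V/def2-TZVP//B3LYP-D3(BJ)/def2-SVP in the gas phase, in free energy (harmonic, 1 M), above the reactant at its lowest located minimum and a 29.0 kcal/mol barrier at ωB97M-V/def2-TZVP//B3LYP-D3(BJ)/def2-SVP in the gas phase, in free energy (low modes after Grimme, 1 M), above the reactant at its lowest located minimum.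

The reactant's lowest minimum is one zero; the path itself begins at another. From that second zero, the calculation has a 19.2 kcal/mol barrier at ωB97M-V/def2-TZVP//B3LYP-D3(BJ)/def2-SVP in the gas phase, in electronic energy, above the minimum at the reactant end of the path.

The path closes with a -46.0 kcal/mol reaction energy at ωB97M-V/def2-TZVP//B3LYP-D3(BJ)/def2-SVP in the gas phase, in electronic energy, between the minima at the two ends of the path. The optimisation gives a -42.4 kcal/mol reaction energy at B3LYP-D3(BJ)/def2-SVP in the gas phase, in electronic energy, between the minima at the two ends of the path. The whole step comes out with a -44.7 kcal/mol reaction energy at ωB97M-V/def2-TZVP//B3LYP-D3(BJ)/def2-SVP in the gas phase, in electronic energy, between the reactant and the product, each at its lowest located minimum. The blind forecast of -36.0 kcal/mol for the reaction energy in electronic energy between the reactant and the product, each at its lowest located minimum at ωB97M-V/def2-TZVP//B3LYP-D3(BJ)/def2-SVP in the gas phase was 8.7 kcal/mol too high.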